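Each of the two reacting carbons carries two hydrogens, and each sits next to a ring oxygen: `[O:5]1[O:2][O:9][CH2:6][CH2:1]1>>[O:5]=[CH2:1].[O-:2][O+:9]=[CH2:6]`. As drawn, from left to right, this step is a cycloreversion of a primary ozonide to a carbonyl oxide and a carbonyl compound.

The reactant `[CH2:6]1[CH2:1][O:5][O:2][O:9]1` is a five-membered ring: three oxygens in a row, O5, O2 and O9, and two methylene groups, C1 and C6, joined to each other. Read round the ring, O5 is bonded to O2 and to C1; O2 stands between O5 and O9; O9 is bonded to O2 and to C6; C6 is bonded to O9 and to C1. Every ring bond is drawn single, and the molecule carries no formal charge. The ring has no substituents: the only atoms outside it are the four hydrogens, two on C1 and two on C6.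

Two bonds of this ring break: C6-C1, the one carbon-carbon bond, and O2-O5, one of the two oxygen-oxygen bonds. The other oxygen-oxygen bond stays in place, and so do all four carbon-hydrogen bonds. These two cuts open the ring and leave two fragments, one holding O5 and C1, the other holding C6, O9 and O2. O5-C1 rises to a double bond in the carbonyl compound `C=O`, which has one carbon and one oxygen. C6-O9 rises to a double bond in the carbonyl oxide `[CH2:6]=[O+:9][O-:2]`, a chain of three heavy atoms with C6 at one end and O2 at the other. As drawn, O9 in this chain bears a positive formal charge and O2 a negative one, and the molecule as a whole is neutral.

B3LYP-D3(BJ)/def2-SVP for energies, geometries and harmonic frequencies alike, an ideal gas at 298.15 K and 1 atm; in this class one molecule passes through the saddle point, and barriers count from the reactant at its lowest located minimum. The Gibbs free energy of activation is the electronic barrier plus the changes in zero-point energy and thermal enthalpy, plus the entropy term, which is minus the temperature times the change in entropy. This reaction's barrier: 19.0 kcal/mol in electronic energy, 16.6 kcal/mol in free energy; the correction is -2.4 kcal/mol. By itself the entropy term is -0.3 kcal/mol: on one molecule's way to the saddle point, translation and nearly all rotation stay as they were. 32 reactions counted for the class: a median correction of -2.1 kcal/mol, four in five between -2.5 kcal/mol and -1.6 kcal/mol; here it lies inside that range. A margin of 0.5 kcal/mol around the electronic barrier less 2.1 kcal/mol took in at least four in five of these reactions: keep it for a further reaction. For this reaction the median correction gives 16.9 kcal/mol, the computed barrier 16.6 kcal/mol: a gap of 0.3 kcal/mol, inside the margin.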